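`COC/[C:2](=[CH:8]/[CH:6]=[CH2:3])[CH:7]=[CH2:4]>>COC[C:2]1=[CH:7][CH2:4][CH2:3][CH:6]=[CH:8]1`

`CC(=O)c1ccc(/[C:2](=[CH:8]/[CH:6]=[CH2:3])[CH:7]=[CH2:4])cc1>>CC(=O)c1ccc([C:2]2=[CH:7][CH2:4][CH2:3][CH:6]=[CH:8]2)cc1`

The pair shown is made of two reactions of a single class: each time, from left to right as drawn, a 6 pi electrocyclic ring closure.

Both members share the same working part: six carbons, running C3, C6, C8, C2, C7, C4 along a chain, with C3 and C4 as the two methylene ends. On the left-hand side of each reaction these six carbons form an open chain with three double bonds. On the right-hand side the same six carbons form a six-membered ring with two double bonds. The change is the same in both reactions. C3-C4 forms, joining the two ends of the chain and closing the ring. C3-C6 drops to a single bond, C8-C2 drops to a single bond, and C7-C4 drops to a single bond. C6-C8 rises to a double bond, and C2-C7 rises to a double bond.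

The one group that changes from member to member is the group on C2: methoxymethyl in the methoxymethyl member, 4-acetylphenyl in the 4-acetylphenyl member. On both sides it sits directly on an atom whose bonds change, an inner chain atom on the left and a ring atom on the right. The methoxymethyl group is joined to C2 through its methylene carbon. The 4-acetylphenyl group is joined through a carbon of its benzene ring, and its acetyl group stands further off, at the ring position opposite that attachment.

What is compared throughout is the electronic reaction energy at B3LYP-D3(BJ)/def2-SVP; the structures of reactants and products were optimised once, in the gas phase, and both media use them; either member's reaction energy is a difference between the reactant and the product, each at its lowest located minimum: right-hand side less left-hand side; which member has the lower, that is the more negative, reaction energy is said only for differences above 1.0 kcal/mol.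

The methoxymethyl member's reaction energy in the gas phase amounts to -17.6 kcal/mol, the 4-acetylphenyl member's to -18.8 kcal/mol; the 4-acetylphenyl member's reaction energy is the lower of the two, by 1.2 kcal/mol.

In a conductor-like polarizable continuum model of toluene, -17.3 kcal/mol is computed as the reaction energy of the methoxymethyl member, -18.6 kcal/mol as that of the 4-acetylphenyl member: a difference of 1.3 kcal/mol, and the 4-acetylphenyl member lies lower.

The 4-acetylphenyl member's reaction energy less the methoxymethyl member's equals the energy of an exchange on paper, in which the 4-acetylphenyl member's reaction runs forwards and the methoxymethyl member's backwards.

Between the gas phase and the conductor-like model of toluene the shifts in reaction energy are +0.3 kcal/mol for the methoxymethyl member, +0.2 kcal/mol for the 4-acetylphenyl member; the difference reads -1.2 kcal/mol in the gas phase and -1.3 kcal/mol in the conductor-like model of toluene and so changes by 0.1 kcal/mol.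

Within the class (146 counted pairs from 97 reactions), by size, reaction energies shift by 0.2 kcal/mol in the median and differences change by 0.1 kcal/mol; eight in ten differences change by no more than 0.3 kcal/mol; a lower member can be named in the gas phase in 101 pairs: in the conductor-like model of toluene the same member is lower in 97, the other in none, and the call is too close in 4; this pair is one of the pairs counted for the class.

Given a further pair from this class, take the difference as it stands in the gas phase and use that value in the conductor-like model of toluene: eight pairs out of ten stay within 0.3 kcal/mol; the ranking is kept in 97 of 101 ranked pairs; one reaction energy alone shifts by 0.2 kcal/mol in the median, at least double the 0.1 kcal/mol of a difference; the 0.3 kcal/mol reflects how the differences scatter, not how accurate the continuum model is.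

Carried over unchanged, this pair's difference would be off by 0.1 kcal/mol, within the 0.3 kcal/mol allowed; and the 4-acetylphenyl member keeps the lower reaction energy from the gas phase to the conductor-like model of toluene.

How often such an estimate holds was counted on some computed cases of the class; for further cases it may hold less often.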